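At the reactant end of the path the molecule is `CC(=O)C1([N+](=O)[O-])CCCCCC1`, a ring of seven carbon atoms, and every bond stands as drawn. One ring carbon carries both an acetyl group and a nitro group. The labelled step runs `CC(=O)[C:2]1([N+:7](=[O:4])[O-:8])CCCCC[CH2:6]1>>CC(=O)[C:2]1=[CH:6]CCCCC1.[N:7](=[O:4])[OH:8]`. The step drawn here, read from left to right, is a five-centre loss of nitrous acid from a nitroalkane.

C2 is the ring carbon that bears the two groups. Its nitro nitrogen is N7, which also carries O4 and O8; as drawn, N7 has a formal positive charge and O8 a formal negative charge. C6 is the ring neighbour of C2, a methylene carbon, and H6 is one of its two hydrogens. Comparing the two sides of the arrow, H6-C6 breaks, C2-N7 breaks and H6-O8 forms in the same step. C6-C2 rises to a double bond in the drawn ring product `CC(=O)[C:2]1=[CH:6]CCCCC1`, and the acetyl group stays on C2 on both sides. N7 leaves with O4, O8 and H6 as `O=NO`.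

Here the level is B3LYP-D3(BJ)/def2-SVP in the gas phase, energies are told in electronic energy and a barrier is measured from the minimum at the reactant end of the path, save where something else is named. By bond order is meant the Wiberg bond order in the IAO basis. Attention goes to H6, C6, O8 and the bond C2-N7. In the calculation, 23% of the way along the stretch of the path in which the bonds change, the electronic energy at B3LYP-D3(BJ)/def2-SVP in the gas phase lies 12.9 kcal/mol above the minimum at the reactant end of the path; H6-O8 measures 2.06 Å (bond order 0.03), H6-C6 measures 1.10 Å (0.90), C2-N7 measures 1.92 Å (0.58).

Where does the transition state lie? The transition state lies at 80% of the stretch of the path in which the bonds change. How high does it stand? The calculation finds a 35.5 kcal/mol barrier above the minimum at the reactant end of the path, in electronic energy at B3LYP-D3(BJ)/def2-SVP in the gas phase, set beside a 40.5 kcal/mol barrier above the minimum at the reactant end of the path, in electronic energy at ωB97M-V/def2-TZVP//B3LYP-D3(BJ)/def2-SVP in the gas phase. How far have the forming and breaking bonds come by then? The three forming and breaking bonds have made 62% of their change in bond order at the transition state, on average: by that measure (under 40% early, over 60% late) it is late; where it lies on the way, in per cent of the stretch, is another measure. What do H6-O8, H6-C6 and C2-N7 look like at the transition state? 80% of the way along the stretch of the path in which the bonds change, the electronic energy at B3LYP-D3(BJ)/def2-SVP in the gas phase lies 35.5 kcal/mol above the minimum at the reactant end of the path; H6-O8 measures 1.30 Å (bond order 0.40), H6-C6 measures 1.34 Å (0.42), C2-N7 measures 2.32 Å (0.17).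

Do H6-C6 and H6-O8 change together or one after the other? Along the path H6-C6 and H6-O8 change together. By what point of the stretch has each of the three bonds made half of its change? C2-N7 has made half of its change by 51% of the stretch of the path in which the bonds change, H6-C6 has made half of its change by 79% of that stretch, and H6-O8 has made half of its change by 80% of that stretch.

Then H6, O8, C6, C2 and N7 come into view once more. Along the computed path, 98% of the way along the stretch of the path in which the bonds change, the electronic energy at B3LYP-D3(BJ)/def2-SVP in the gas phase lies 24.0 kcal/mol above the minimum at the reactant end of the path; H6-O8 measures 0.99 Å (bond order 0.75), H6-C6 measures 1.81 Å (0.08), C2-N7 measures 2.39 Å (0.04). The point at 98% of that stretch is not the path's end: its energy stands 13.0 kcal/mol above the minimum at the product end of the path. The step carries a reaction energy that comes to 11.0 kcal/mol between the minima at the two ends of the path, in electronic energy at B3LYP-D3(BJ)/def2-SVP in the gas phase.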